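`C[N:8]=[N+:5]=[N-:2].COC(=O)[C:4](OC(C)=O)=[CH2:6]`

You have four bonds to look at in this step, N8-C6, N2-C4, C6-C4 and N5-N2, and you find them all in the reaction as drawn: `C[N:8]=[N+:5]=[N-:2].COC(=O)[C:4](OC(C)=O)=[CH2:6]>>COC(=O)[C@@:4]1(OC(C)=O)[N:2]=[N:5][N:8](C)[CH2:6]1`. Which of them have to be made? N8-C6 and N2-C4 are absent on the left and present on the right, so two new bonds form. Which have to be broken? None outright. C6-C4, the carbon-carbon double bond on the left, drops to a single bond, and its two carbons stay joined. N5-N2 is drawn as a double bond on both sides, so the drawing shows it with its order unchanged. Besides these bonds, the neighbouring N8-N5 drops from a double bond to a single bond. The reacting ends are N8 and N2 on one molecule, C6 and C4 on the other.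

The step drawn here, read from left to right, is a 1,3-dipolar cycloaddition of an azide to an alkene.

What are the two molecules? On the left stands `C[N:8]=[N+:5]=[N-:2]`, methyl azide, a chain of three nitrogens with N8 at one end, N5 in the middle and N2 at the other end. N8 carries the methyl group, N5 the formal positive charge and N2 the formal negative charge. Beside it stands `[CH2:6]=[C:4](OC(C)=O)C(=O)OC`, whose double bond joins C6 and C4. C6 is a methylene end with two hydrogens and nothing else on it. C4 is the substituted end, and it bears two groups: a methyl ester group, attached through its carbonyl carbon, and an acetoxy group, attached through its oxygen.

Which end meets which? N8, the nitrogen with the methyl group, bonds to C6, the methylene end. N2, the nitrogen with no substituent, bonds to C4, the carbon with the ester and acetoxy groups.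

Now look at the product, `COC(=O)[C@:4]1(OC(C)=O)[CH2:6][N:8](C)[N:5]=[N:2]1`. Its ring has five members, three nitrogens and two carbons. Walk round it by the labels: C4, N2, N5, N8, C6 and back to C4. N8 keeps its methyl group, and the formal charges of the azide are gone. C4 now has four neighbours: N2, C6, the ester carbon and the acetoxy oxygen.

How far a bond has come means the share that it has made of its change in Wiberg bond order between the path's two ends; energies are electronic, at B3LYP-D3(BJ)/def2-SVP, in the gas phase, counted from the complex of the two partners. The barrier comes to 18.0 kcal/mol, the reaction energy to -19.5 kcal/mol. The saddle point has N8-C6 at 2.01 Å (bond order 0.42) and N2-C4 at 2.29 Å (bond order 0.27). On the mean the two forming bonds have come 35% of their way at the saddle point; the 434 steps of its class computed alike show a median of 35%, eight of ten between 26% and 39%: this step lies inside that span. Of these steps the half with a reaction energy of -21.0 kcal/mol or under has its saddle points at a median of 34%, the other half at 37%: in this class the bonds have come less far at the saddle points of the more downhill steps; this step is of the less downhill half. Over 87 classes computed alike the classes' saddle points lie at a median of 27% in the most downhill third of the classes, by their median reaction energies (-107.9 kcal/mol to -31.5 kcal/mol), of 39% in the middle third and of 51% in the third at the uphill end (-9.5 kcal/mol to +39.7 kcal/mol); this step's class, at -21.0 kcal/mol, stands in the middle third; for related steps textbooks know this direction, the more downhill the earlier the saddle point, as the Hammond postulate. A next step of this step's class has 9 points to allow for around the class's median: eight of ten or more of its steps keep within that; less far the more downhill that next step is.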